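`CC(C)[C:6]1=[C:8](C)[CH2:7]N(C)[CH2:9]1>>CC(C)[c:6]1[c:8](C)[cH:7]n(C)[cH:9]1.[H][H]`

`CN1[CH2:9][C:6](c2ccc([N+](=O)[O-])cc2)=[C:8](C)[CH2:7]1>>Cn1[cH:9][c:6](-c2ccc([N+](=O)[O-])cc2)[c:8](C)[cH:7]1.[H][H]`

Taken from left to right as drawn, the one reaction is a loss of dihydrogen from a five-membered ring (a 1,4-elimination across the ring) and so is the other.

The single change between the two structures is the group on C6: an isopropyl group in the isopropyl member, a 4-nitrophenyl group in the 4-nitrophenyl member. On the left-hand side of each reaction stands one molecule, a five-membered ring of four carbons and one nitrogen. The nitrogen carries a methyl group and is bonded to C7 and C9, each a ring carbon with two hydrogens; C6 and C8 are joined by the ring's double bond, and C8 carries a methyl group. On the right-hand side stand two molecules: a pyrrole, whose ring carbons C7 and C9 each keep one hydrogen, and dihydrogen. In both members the right-hand side has the new bond H9-H7, which joins one hydrogen from C9 to one from C7. The bonds H9-C9 and C7-H7 are gone. Within the ring as drawn, C9-C6 and C8-C7 each rise to a double bond, and C6-C8 drops to a single bond. The changed group sits directly on C6 on both sides, on an atom whose ring bonds change: on the left-hand side C6 is a carbon of the double bond, on the right-hand side a carbon of the pyrrole ring. C6 is bonded to C9, which gives up H9, and C8 stands between C6 and C7, which gives up H7. The isopropyl group is attached through its central carbon, the 4-nitrophenyl group through the ring carbon opposite the nitro group.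

Two reaction energies within 1.0 kcal/mol of each other are too close to call; otherwise the more negative one is named as the lower; right-hand side less left-hand side, taken between the separate, relaxed molecules of the two sides: that is either member's reaction energy; neither the kind of energy nor the medium changes: each number is an electronic reaction energy in the gas phase; at neither level is a structure relaxed again: reactants and products stand as optimised at B3LYP-D3(BJ)/def2-SVP. The isopropyl member's reaction energy at M06-2X/def2-TZVP amounts to 6.4 kcal/mol, the 4-nitrophenyl member's to 5.0 kcal/mol; the 4-nitrophenyl member's reaction energy is the lower of the two, by 1.4 kcal/mol. At ωB97M-V/def2-TZVP the reaction energy of the isopropyl member is 8.7 kcal/mol and that of the 4-nitrophenyl member 7.2 kcal/mol: a difference of 1.5 kcal/mol, and the 4-nitrophenyl member lies lower. The difference, the 4-nitrophenyl member's reaction energy less the isopropyl member's, is itself a reaction energy: that of a formal exchange, the 4-nitrophenyl member's reaction run forwards and the isopropyl member's run backwards. The isopropyl member's reaction energy shifts by +2.3 kcal/mol between M06-2X/def2-TZVP and ωB97M-V/def2-TZVP; the 4-nitrophenyl member's shifts by +2.2 kcal/mol; the difference was -1.4 kcal/mol and becomes -1.5 kcal/mol: a change of 0.1 kcal/mol. For 213 pairs from 178 reactions of the class, 0.1 kcal/mol is the median size of a difference's change, 1.3 kcal/mol that of a reaction energy's shift; in eight pairs out of ten the change is 0.2 kcal/mol or less; a lower member can be named at M06-2X/def2-TZVP in 90 pairs: at ωB97M-V/def2-TZVP the same member is lower in 87, the other in none, and the call is too close in 3; that count includes this pair. Looking ahead to the next pair of this class, take the difference as it stands at M06-2X/def2-TZVP and use that value at ωB97M-V/def2-TZVP: eight pairs out of ten stay within 0.2 kcal/mol; the lower member stays the lower in 87 of 90 pairs that can be ranked; for a single reaction energy the median shift is 1.3 kcal/mol, two times the difference's 0.1 kcal/mol or more; the counts compare one setting with the other and give no verdict on either level. This pair: a change of 0.1 kcal/mol in the difference, within the 0.2 kcal/mol that covers eight pairs in ten; the ranking is the same both times: the 4-nitrophenyl member lies lower at M06-2X/def2-TZVP and at ωB97M-V/def2-TZVP.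

How often such an estimate holds was counted on some computed cases of the class; for further cases it may hold less often.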